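In `O=c1o[cH:3][cH:5][cH:7][cH:8]1.CCS[CH:2]=[CH2:4]>>CCS[C@@H:2]1[C@H:8]2C(=O)O[C@H:3]([CH:5]=[CH:7]2)[CH2:4]1`, the ring carbonyl group stands next to C8 and the ring oxygen next to C3, while an ethylthio group sits on C2 and C4 is a bare methylene end. As drawn, from left to right, this step is a Diels-Alder reaction of a 2-pyrone with an alkene. The pyrone is a six-membered ring of five carbons and one oxygen, and C3, C5, C7 and C8 form its four-carbon chain, with double bonds drawn at C5-C3 and C8-C7. The alkene is ethyl vinyl sulfide, in which sulfur links the ethyl group to C2, and C2 is doubly bonded to C4. Two bonds form: C8-C2 joins the carbon beside the carbonyl group to the sulfur-bearing carbon, and C3-C4 joins the carbon beside the ring oxygen to the methylene end. C2-C4, C8-C7 and C5-C3 each drop to a single bond, and C7-C5 rises to a double bond. The product holds a new six-membered carbocycle, spanned between C8 and C3 by a bridge of the carbonyl carbon and the oxygen. Both barriers are electronic energies in the gas phase, counted from the separated molecules, on geometries from B3LYP-D3(BJ)/def2-SVP. The barrier of this step: 23.3 kcal/mol at B3LYP/def2-SVP; 13.2 kcal/mol at B3LYP-D3(BJ)/def2-SVP; the move, -10.1 kcal/mol. In its class, 180 steps computed alike, the same change comes to -12.4 kcal/mol in the median and to between -13.5 kcal/mol and -11.0 kcal/mol in eight of ten: this step lies over the upper end of that span. Take the barrier at B3LYP/def2-SVP of a next step computed alike and add the median of its class; the barrier at B3LYP-D3(BJ)/def2-SVP should lie within 1.4 kcal/mol of that: it held in eight of ten or more of these steps. Left as it stands, this step's 23.3 kcal/mol at B3LYP/def2-SVP lies 10.1 kcal/mol from its barrier at B3LYP-D3(BJ)/def2-SVP; with the median added the sum reads 10.9 kcal/mol and misses by 2.3 kcal/mol: outside the allowance. This step is one of the 180 steps counted.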